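The one bond that has to be made in `c1coc([C:10](/[CH:6]=[CH:8]\[CH:5]=[CH2:2])=[C:7]=[O:9])n1>>c1coc([C:10]2=[CH:6][CH:8]=[CH:5][CH2:2][C:7]2=[O:9])n1` is C7-C2, and no bond has to be broken outright. Read the left side as a chain: C2 is a methylene end, doubly bonded to C5; C5 is singly bonded to C8; C8 is doubly bonded to C6; C6 is singly bonded to C10; and C10 is doubly bonded to C7, the ketene carbon that carries O9. C10 also bears the oxazole ring, attached through the carbon between the ring oxygen and the ring nitrogen. C10 and C5 are drawn cis across the C6-C8 double bond. C2 and C7 are the two ends of the carbon chain, so joining them closes a ring of six carbons: C7, C2, C5, C8, C6 and C10.

Now the bookkeeping. C7 has four bonds to give, and two of them stay with O9, so C7-C10 drops to a single bond to make room for C7-C2. C10 needs a bond back from its other neighbour, and C10-C6 rises to a double bond. C6-C8 drops to a single bond, C8-C5 rises to a double bond, and C5-C2 drops to a single bond, which leaves C2 with its two hydrogens and the new bond to C7. This walk along the chain is plain counting on the drawn structures; all these changes belong to the same step. The left side has three carbon-carbon double bonds and the right side has two, and the new single bond makes up for the one that goes. The oxygen stays on C7, which ends as the ketone of a six-membered ring, with the oxazole on the neighbouring C10. No hydrogen moves, and the oxazole ring is drawn the same on both sides.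

How high is the barrier to this ring closure? Each number in a solvent rests on single points at the gas-phase geometries, in electronic energy at B3LYP-D3(BJ)/def2-SVP, and is set against the gas phase; the barrier is counted from the minimum at the reactant end of the path; up to 0.5 kcal/mol counts as about the same. The calculation gives this ring closure a barrier of 5.9 kcal/mol in the gas phase. In acetonitrile the conductor-like model lowers the barrier by 0.9 kcal/mol and SMD lowers it by 1.1 kcal/mol. In toluene the conductor-like model lowers the barrier by 0.5 kcal/mol and SMD lowers it by 0.6 kcal/mol: the first counts as about the same as in the gas phase. Acetonitrile and toluene leave the barrier about where the other does, 0.4 kcal/mol apart, both in the conductor-like model. By charge is meant the IAO charge. The labelled atoms as drawn are C2, C5, C6, C7, C8 and C10, the carbons of the new ring, plus the ketene oxygen O9; at them C7-C2 forms, C10-C6 rises to a double bond, C8-C5 rises to a double bond, C7-C10 drops to a single bond, C6-C8 drops to a single bond and C5-C2 drops to a single bond, while C7-O9 is drawn double on both sides. At the transition state the labelled atoms bear about as much charge, signs aside, as at the reactant end of the path. Take 100 steps computed alike whose labelled atoms bear about as much charge, signs aside, at the transition state: acetonitrile in the conductor-like model lowers the barrier in 51 of them, leaves it about the same in 33 and raises it in 16; this step is among the 51 with the lower barrier; in SMD acetonitrile lowers this step's barrier.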